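Question: for the rearrangement `Clc1cc[c:3]([N+:2]#[C-:7])cc1>>Clc1cc[c:3]([C:7]#[N:2])cc1`, how high is the barrier at each of several levels of theory when one set of geometries is kept?

Answer. Start from the structures as drawn. In the reactant `[C-:7]#[N+:2][c:3]1ccc(Cl)cc1` the ring carbon C3 carries the nitrogen N2, which has a formal positive charge and is triply bonded to the terminal carbon C7, which has a formal negative charge. A chlorine atom sits on the ring carbon opposite C3, away from the reacting atoms. In the product `[N:2]#[C:7][c:3]1ccc(Cl)cc1` the two-atom group is turned round: C3 now carries C7, and N2 is the terminal atom, with no formal charges left. The triple bond between N2 and C7 is drawn on both sides. So two bonds change in this one step: C3-N2 breaks and C3-C7 forms. The group has to pass from one end to the other while staying near C3, and the six-membered ring with its chlorine is untouched.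

The saddle point and the minima on both sides were optimised at B3LYP-D3(BJ)/def2-SVP in the gas phase; every other level is a single point on those geometries. What does the passage cost at the geometry's own level? What do the other levels give for the same saddle point? A convention comes before any energy: unless something else is named, an energy here is an electronic energy at B3LYP-D3(BJ)/def2-SVP in the gas phase, and a barrier is counted from the reactant at its lowest located minimum.

For the barriers, with the saddle point and the minima on both sides kept as optimised at B3LYP-D3(BJ)/def2-SVP, the barrier in electronic energy above the reactant at its lowest located minimum in the gas phase comes to 42.0 kcal/mol at B3LYP-D3(BJ)/def2-SVP, 38.7 kcal/mol at B3LYP/6-31G(d), 37.8 kcal/mol at PBE0-D3(BJ)/def2-TZVP, 37.2 kcal/mol at ωB97M-V/def2-TZVP, 38.4 kcal/mol at ωB97X-D/6-311+G(d,p) and 38.9 kcal/mol at ωB97X-D/def2-TZVP.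

The reaction energy has its own paragraph. The geometry's own level yields a -19.4 kcal/mol reaction energy in electronic energy between the separate, relaxed molecules of the two sides at B3LYP-D3(BJ)/def2-SVP in the gas phase. Next stands a -21.6 kcal/mol reaction energy in electronic energy between the separate, relaxed molecules of the two sides at B3LYP/6-31G(d)//B3LYP-D3(BJ)/def2-SVP in the gas phase. Then comes a -21.3 kcal/mol reaction energy in electronic energy between the separate, relaxed molecules of the two sides at PBE0-D3(BJ)/def2-TZVP//B3LYP-D3(BJ)/def2-SVP in the gas phase, and after it a -19.8 kcal/mol reaction energy in electronic energy between the separate, relaxed molecules of the two sides at ωB97M-V/def2-TZVP//B3LYP-D3(BJ)/def2-SVP in the gas phase. The remaining two levels return a -21.0 kcal/mol reaction energy in electronic energy between the separate, relaxed molecules of the two sides at ωB97X-D/6-311+G(d,p)//B3LYP-D3(BJ)/def2-SVP in the gas phase and a -20.5 kcal/mol reaction energy in electronic energy between the separate, relaxed molecules of the two sides at ωB97X-D/def2-TZVP//B3LYP-D3(BJ)/def2-SVP in the gas phase.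

Now the shifts of the barrier, level by level in that order. Set against B3LYP-D3(BJ)/def2-SVP, B3LYP/6-31G(d)//B3LYP-D3(BJ)/def2-SVP lowers the barrier, counted from the reactant at its lowest located minimum, by 3.3 kcal/mol, both in electronic energy in the gas phase. Set against B3LYP-D3(BJ)/def2-SVP, PBE0-D3(BJ)/def2-TZVP//B3LYP-D3(BJ)/def2-SVP lowers the barrier, counted from the reactant at its lowest located minimum, by 4.3 kcal/mol, both in electronic energy in the gas phase. Set against B3LYP-D3(BJ)/def2-SVP, ωB97M-V/def2-TZVP//B3LYP-D3(BJ)/def2-SVP lowers the barrier, counted from the reactant at its lowest located minimum, by 4.9 kcal/mol, both in electronic energy in the gas phase. Set against B3LYP-D3(BJ)/def2-SVP, ωB97X-D/6-311+G(d,p)//B3LYP-D3(BJ)/def2-SVP lowers the barrier, counted from the reactant at its lowest located minimum, by 3.7 kcal/mol, both in electronic energy in the gas phase. Set against B3LYP-D3(BJ)/def2-SVP, ωB97X-D/def2-TZVP//B3LYP-D3(BJ)/def2-SVP lowers the barrier, counted from the reactant at its lowest located minimum, by 3.1 kcal/mol, both in electronic energy in the gas phase.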